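For the bonds to be made and broken, the labels are those of `CC(C)C[C:4]1=[CH:5][CH2:3][O:9][S@:8](=O)[CH2:1]1>>CC(C)C[C:4]([CH:5]=[CH2:3])=[CH2:1].O=[S:8]=[O:9]`. As drawn, from left to right, this step is a retro-hetero-Diels-Alder loss of sulfur dioxide from a sultine to a diene. C1-S8 and C3-O9 break, and no bond forms between atoms that were apart: each bond of the product side joins atoms already bonded in the ring. The reactant is a six-membered ring running C1, C4, C5, C3, O9, S8 and back to C1. C1 and C3 are methylene carbons, C1 bound to the sulfur S8 and C3 to the ring oxygen O9. C4 and C5 share the ring's one carbon-carbon double bond; C5 carries one hydrogen and C4 an isobutyl group. S8 is drawn with a defined configuration and holds, besides C1 and O9, another oxygen outside the ring, joined by a double bond. The product side has two separate molecules. One is an open-chain butadiene with the isobutyl group on C4 and methylene ends at C1 and C3. In it, C1-C4 rises to a double bond and C5-C3 rises to a double bond, while C4-C5 drops to a single bond. The other is sulfur dioxide, in which O9-S8 rises to a double bond. Its two oxygens are alike, and it holds no stereocentre. Electronic energies in the gas phase are used throughout; both levels are run on one set of geometries, from B3LYP-D3(BJ)/def2-SVP; by reaction energy is meant the difference between the separate, relaxed molecules of the two sides. The reaction energy of this step is 11.2 kcal/mol at B3LYP/def2-SVP, 18.1 kcal/mol at B3LYP-D3(BJ)/def2-SVP: the reaction energy shifts by +6.9 kcal/mol. In this class, with 326 steps counted, shifts run from +6.0 kcal/mol to +8.9 kcal/mol in eight cases of ten, with a median of +7.7 kcal/mol; this step, one of those counted, lies inside that span. For a further step of this class, add 7.7 kcal/mol to the value at B3LYP/def2-SVP, and the result estimates that step's reaction energy at B3LYP-D3(BJ)/def2-SVP, give or take 1.7 kcal/mol, that span's farthest reach from its median; that margin is on the change of level alone. Applied to this step, the rule turns 11.2 kcal/mol into 18.9 kcal/mol (plus 7.7 kcal/mol); the value computed at B3LYP-D3(BJ)/def2-SVP is 18.1 kcal/mol; the difference, 0.8 kcal/mol, is inside the margin. Oxidised sulfur needs a larger basis than def2-SVP. On the same geometries the more reliable ωB97M-V/def2-TZVP gives this step a reaction energy of +10.9 kcal/mol.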